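The bonds to be made and broken are read from the labelled reaction `Cc1ccc(-[c:8]2[n:4][n:7][n:5](C)[n:2]2)o1>>Cc1ccc([C:8]#[N+:2][N-:5]C)o1.[N:4]#[N:7]`: C8-N4 and N5-N7 break, and no pair of atoms that stood apart on the left is joined on the right. As drawn, from left to right, this step is a loss of dinitrogen from a 2-substituted tetrazole to a nitrile imine. The reactant, `Cc1ccc(-[c:8]2[n:4][n:7][n:5](C)[n:2]2)o1`, is built on a five-membered ring of one carbon and four nitrogens. Around that ring the atoms run C8, N4, N7, N5, N2 and back to C8. N5 bears a methyl group. C8 bears a furan ring, attached through a furan carbon next to the ring oxygen; the other carbon next to that oxygen carries a methyl group. Two molecules stand on the right. One is dinitrogen, `[N:4]#[N:7]`, made of N4 and N7 joined by a triple bond. The other is the nitrile imine `C[N-:5][N+:2]#[C:8]c1ccc(C)o1`, an open chain in which the furan ring stands on C8, C8 is triply bonded to N2, and N2 is bonded to the methylated N5. In that chain N2 carries a formal positive charge and N5 a formal negative charge.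

By reaction energy is meant the difference between the separate, relaxed molecules of the two sides; the two levels differ in how the energy is computed, not in the structures: the geometries are those of B3LYP-D3(BJ)/def2-SVP; all energies are electronic energies in the gas phase. This step's reaction energy is 20.3 kcal/mol at B3LYP/def2-SVP and 23.9 kcal/mol at B3LYP-D3(BJ)/def2-SVP; the shift is +3.6 kcal/mol. Among the 274 steps counted for this class, the shift has its median at +3.6 kcal/mol; +2.9 kcal/mol to +4.3 kcal/mol holds eight of ten; among those counted, this step lies inside that span. With a further step of this class in hand, add 3.6 kcal/mol to the value at B3LYP/def2-SVP, and the result estimates that step's reaction energy at B3LYP-D3(BJ)/def2-SVP, usually to within 0.7 kcal/mol (how far that span reaches from its median); such a margin covers the move from one level to the other and says nothing of the error left at the second. Worked on this step, 20.3 kcal/mol plus 3.6 kcal/mol makes 23.9 kcal/mol: the value at B3LYP-D3(BJ)/def2-SVP, to the tenth.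

How often such an estimate holds was counted on some computed cases of the class; for further cases it may hold less often.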